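The allyl member is `COC(=O)[N:3]=[N+:7]=[N-:5].C=CC[CH:4]=[CH2:8]>>C=CC[C@@H:4]1[N:5]=[N:7][N:3](C(=O)OC)[CH2:8]1`, and the methyl member is `COC(=O)[N:3]=[N+:7]=[N-:5].C[CH:4]=[CH2:8]>>COC(=O)[N:3]1[N:7]=[N:5][C@H:4](C)[CH2:8]1`.

Each of the two reactions drawn here, read from left to right, is a 1,3-dipolar cycloaddition of an azide to an alkene.

The azide is the same molecule in both reactions: a chain of three nitrogen atoms, N3, N7 and N5, with a methoxycarbonyl group on N3, a formal positive charge on N7 and a formal negative charge on N5. The reacting alkene unit is also common to both: C4 doubly bonded to the terminal methylene carbon C8. In each reaction two bonds form, N3-C8 and N5-C4, and no bond breaks as drawn. N3-N7 drops to a single bond, and C8-C4 drops to a single bond. The one group that is changed is the substituent on C4, an atom that gains a bond. The allyl member carries an allyl group there, and its alkene is a diene whose second double bond stands unchanged in the product. The methyl member carries a methyl group there, and its alkene is propene. Each product is a triazoline, a five-membered ring of N3, N7, N5, C4 and C8 with a double bond between N7 and N5. The methoxycarbonyl group stays on N3, C8 is a ring methylene, and C4 is a stereocentre bearing the allyl or methyl group.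

One set of geometries, from B3LYP-D3(BJ)/def2-SVP, serves both levels; the zero of both barriers is the separated molecules; the kind of energy and the medium stay the same throughout: electronic energy, in the gas phase; no lower barrier is named where the two lie within 1.0 kcal/mol.

For the allyl member the barrier at M06-2X/def2-TZVP is 22.3 kcal/mol, for the methyl member it is 23.3 kcal/mol; at 1.0 kcal/mol apart the two are too close to call.

At ωB97M-V/def2-TZVP the barrier is 19.9 kcal/mol for the allyl member and 21.1 kcal/mol for the methyl member: the allyl member has the lower barrier, by 1.2 kcal/mol.

Set against M06-2X/def2-TZVP, ωB97M-V/def2-TZVP moves the allyl member's barrier by -2.4 kcal/mol and the methyl member's by -2.2 kcal/mol; the methyl member's barrier less the allyl member's makes a gap of +1.0 kcal/mol before the change and of +1.2 kcal/mol after, a move of 0.2 kcal/mol.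

With 490 pairs of 505 reactions of this class counted, barriers move by 2.3 kcal/mol in the median, gaps by 0.2 kcal/mol, each taken without its sign; in eight of ten pairs the gap moves by 0.4 kcal/mol at most; of the 271 pairs whose gap is called at M06-2X/def2-TZVP, the order at ωB97M-V/def2-TZVP is the same in 256, the reverse in none and too close to call in 15; this pair is among those counted.

When a further pair of the class is taken up, take the gap at M06-2X/def2-TZVP as the estimate of the gap at ωB97M-V/def2-TZVP, usually to within 0.4 kcal/mol; the barriers themselves move at least twice as far: 2.3 kcal/mol in the median against 0.2 kcal/mol; the 0.4 kcal/mol comes from the spread of the gaps' moves and says nothing of the error of either level.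

With 0.2 kcal/mol, the move of this pair's gap lies within the allowance of 0.4 kcal/mol; at M06-2X/def2-TZVP the two are too close to call; at ωB97M-V/def2-TZVP the allyl member has the lower barrier.

How often such an estimate holds was counted on some computed cases of the class; for further cases it may hold less often.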